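Which groups sit at the reacting atoms? In the alkene `CC(C)(C)[CH:5]=[CH2:1]`, C5 carries a tert-butyl group, while C1 is a bare methylene end. In `[N-:9]=[N+:6]=[O:2]`, the oxygen O2 and the nitrogen N9 stand at the two ends, with N6 between them. The whole step reads `[N-:9]=[N+:6]=[O:2].CC(C)(C)[CH:5]=[CH2:1]>>CC(C)(C)[C@H:5]1[O:2][N:6]=[N:9][CH2:1]1`.

Which bonds change? O2-C5 forms and N9-C1 forms, and five atoms close into a ring: O2, N6, N9, C1 and C5. C5-C1 drops to a single bond, and O2-N6 drops to a single bond. As drawn, from left to right, this step is a 1,3-dipolar cycloaddition of nitrous oxide to an alkene.

What would one expect from these structures alone? The forecaster reasoned that nitrous oxide is a weak dipole with a large energy gap to both frontier orbitals of the alkene. That gap should make the barrier high. The tert-butyl group on C5 should add to it. The forecaster expected a moderately exothermic step. Weak carbon-oxygen and nitrogen-oxygen bonding in the ring should temper that gain, and the lost stabilisation of the linear dipole should temper it too.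

How high is the climb? The setting, unless another is named: electronic energy, ωB97M-V/def2-TZVP//B3LYP-D3(BJ)/def2-SVP, the gas phase, with a barrier measured from the separated molecules. The calculation arrives at a barrier that comes to 27.3 kcal/mol in electronic energy above the separated molecules at ωB97M-V/def2-TZVP//B3LYP-D3(BJ)/def2-SVP in the gas phase. The blind forecast of 29.0 kcal/mol for the barrier in electronic energy above the separated molecules at ωB97M-V/def2-TZVP//B3LYP-D3(BJ)/def2-SVP in the gas phase proved 1.7 kcal/mol too high, which counts as a hit.

From where is that barrier counted? The two partners can also meet first in a complex, and that minimum is a starting point of its own. The same saddle point carries a barrier that comes to 29.7 kcal/mol in electronic energy above the complex of the two partners at ωB97M-V/def2-TZVP//B3LYP-D3(BJ)/def2-SVP in the gas phase.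

How far apart do the two zeros lie? Counted from the complex of the two partners the barrier in electronic energy at B3LYP-D3(BJ)/def2-SVP in the gas phase is 3.7 kcal/mol higher than counted from the separated molecules. Keep basis-set superposition in mind: with a double-zeta basis, partners that sit close use each other's basis functions, so the complex and the saddle point both come out a few kcal/mol too low relative to the separated molecules.

What do other levels make of the same structures? Level after level on the same structures (the saddle point and the minima on both sides, from B3LYP-D3(BJ)/def2-SVP), the barrier in electronic energy above the separated molecules in the gas phase reads 21.6 kcal/mol at B3LYP-D3(BJ)/def2-SVP, 24.9 kcal/mol at B3LYP-D3(BJ)/def2-TZVP, 26.2 kcal/mol at ωB97X-D/def2-SVP and 27.3 kcal/mol at ωB97M-V/def2-TZVP. Taken one change at a time, from B3LYP-D3(BJ)/def2-SVP to B3LYP-D3(BJ)/def2-TZVP//B3LYP-D3(BJ)/def2-SVP the barrier, counted from the separated molecules, rises by 3.3 kcal/mol; both barriers are in electronic energy in the gas phase. Next, from B3LYP-D3(BJ)/def2-SVP to ωB97X-D/def2-SVP//B3LYP-D3(BJ)/def2-SVP the barrier, counted from the separated molecules, rises by 4.6 kcal/mol; both barriers are in electronic energy in the gas phase.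

What does a surrounding medium do to the climb? With the first pair of models, at B3LYP-D3(BJ)/def2-SVP, in electronic energy, a conductor-like polarizable continuum model of toluene in place of the gas phase moves the barrier, counted from the separated molecules, by 0.1 kcal/mol: the two values count as about the same. Its partner adds that at B3LYP-D3(BJ)/def2-SVP, in electronic energy, the SMD (solvation model based on density) continuum model of toluene in place of the gas phase moves the barrier, counted from the separated molecules, by 0.8 kcal/mol: the two values count as about the same. With the second pair, at B3LYP-D3(BJ)/def2-SVP, in electronic energy, a conductor-like polarizable continuum model of acetonitrile in place of the gas phase moves the barrier, counted from the separated molecules, by 0.0 kcal/mol: the two values count as about the same. Its partner adds that at B3LYP-D3(BJ)/def2-SVP, in electronic energy, the SMD (solvation model based on density) continuum model of acetonitrile in place of the gas phase lowers the barrier, counted from the separated molecules, by 1.5 kcal/mol.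

Where does the step lead? The calculation settles on a reaction energy of -14.7 kcal/mol in electronic energy between the separate, relaxed molecules of the two sides at ωB97M-V/def2-TZVP//B3LYP-D3(BJ)/def2-SVP in the gas phase. The blind forecast of -22.0 kcal/mol for the reaction energy in electronic energy between the separate, relaxed molecules of the two sides at ωB97M-V/def2-TZVP//B3LYP-D3(BJ)/def2-SVP in the gas phase proved 7.3 kcal/mol too low. The path itself has a reaction energy of -12.3 kcal/mol in electronic energy between the minima at the two ends of the path at ωB97M-V/def2-TZVP//B3LYP-D3(BJ)/def2-SVP in the gas phase. The same pair of minima shows a reaction energy of -6.9 kcal/mol in electronic energy between the minima at the two ends of the path at B3LYP-D3(BJ)/def2-SVP in the gas phase.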